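Reactant and product, as drawn: `CCC/[C:7](=[C:2](\C)[CH-:3][N+:10](C)=[CH2:6])[CH3:5]>>CCC[C:7](/[C:2](C)=[CH:3]\[N:10](C)[CH3:6])=[CH2:5]`. Start with the neighbours of the reacting atoms. C5 is a methyl carbon on C7, and C7 also bears a propyl chain. C7 is double-bonded to C2, which carries its own methyl group and is joined to C3. C3 has one hydrogen and the formal negative charge, and it is bonded to N10, which has the formal positive charge. N10 carries a methyl group and is double-bonded to C6, a methylene end. So the two formal charges stand on neighbouring atoms, and the chain from C5 to C6 runs through C7, C2, C3 and N10.

As drawn, from left to right, this step is a [1,6] shift of hydrogen from a methyl group, cis to the dipole on the far carbon of the vinyl group, to the methylene end of a vinyl azomethine ylide, giving an N-methyl-1-aminodiene.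

H5 leaves C5 and ends up on C6: H5-C5 breaks and H5-C6 forms. Along the chain, C5-C7 rises to a double bond, C2-C3 rises to a double bond, C7-C2 drops to a single bond and N10-C6 drops to a single bond. The product carries no formal charges. C5 ends as a methylene end on C7, and C6 ends as a second methyl group on N10.

The saddle point and the minima on both sides were optimised at B3LYP-D3(BJ)/def2-SVP, and every other level below is a single point on those geometries. How high is the barrier to moving H5? What reaction energy comes with it? And how far do these two numbers differ from level to level?

Convention for these notes: unless something else is named, barriers are counted from the reactant at its lowest located minimum and given in electronic energy, in the gas phase, at B3LYP-D3(BJ)/def2-SVP.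

The calculation finds a barrier of 3.9 kcal/mol at B3LYP-D3(BJ)/def2-SVP in the gas phase, in electronic energy, above the reactant at its lowest located minimum. The step as a whole comes with a reaction energy of -22.5 kcal/mol at B3LYP-D3(BJ)/def2-SVP in the gas phase, in electronic energy, between the reactant and the product, each at its lowest located minimum.

Next in line is B3LYP/6-31G(d). A single point there comes to a barrier of 3.4 kcal/mol at B3LYP/6-31G(d)//B3LYP-D3(BJ)/def2-SVP in the gas phase, in electronic energy, above the reactant at its lowest located minimum. For reactant and product it gives a reaction energy of -24.8 kcal/mol at B3LYP/6-31G(d)//B3LYP-D3(BJ)/def2-SVP in the gas phase, in electronic energy, between the reactant and the product, each at its lowest located minimum. With B3LYP-D3(BJ)/def2-SVP as the reference, B3LYP/6-31G(d)//B3LYP-D3(BJ)/def2-SVP moves the barrier, counted from the reactant at its lowest located minimum, by no more than 0.5 kcal/mol, in electronic energy in the gas phase: the two values count as about the same.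

Now back to the first name, with another basis set: B3LYP-D3(BJ)/def2-TZVP. Its single point yields a barrier of 5.9 kcal/mol at B3LYP-D3(BJ)/def2-TZVP//B3LYP-D3(BJ)/def2-SVP in the gas phase, in electronic energy, above the reactant at its lowest located minimum. The two ends of the step stand at a reaction energy of -21.9 kcal/mol at B3LYP-D3(BJ)/def2-TZVP//B3LYP-D3(BJ)/def2-SVP in the gas phase, in electronic energy, between the reactant and the product, each at its lowest located minimum. With B3LYP-D3(BJ)/def2-SVP as the reference, B3LYP-D3(BJ)/def2-TZVP//B3LYP-D3(BJ)/def2-SVP gives a barrier, counted from the reactant at its lowest located minimum, that is 2.0 kcal/mol higher, in electronic energy in the gas phase.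

Two levels remain, and M06-2X/6-311+G(d,p) comes up first. The single point there has a barrier of 6.7 kcal/mol at M06-2X/6-311+G(d,p)//B3LYP-D3(BJ)/def2-SVP in the gas phase, in electronic energy, above the reactant at its lowest located minimum. The step as a whole then carries a reaction energy of -25.1 kcal/mol at M06-2X/6-311+G(d,p)//B3LYP-D3(BJ)/def2-SVP in the gas phase, in electronic energy, between the reactant and the product, each at its lowest located minimum. With B3LYP-D3(BJ)/def2-SVP as the reference, M06-2X/6-311+G(d,p)//B3LYP-D3(BJ)/def2-SVP gives a barrier, counted from the reactant at its lowest located minimum, that is 2.8 kcal/mol higher, in electronic energy in the gas phase.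

The final single point comes to a barrier of 6.4 kcal/mol at ωB97X-D/def2-TZVP//B3LYP-D3(BJ)/def2-SVP in the gas phase, in electronic energy, above the reactant at its lowest located minimum. Reactant and product are separated by a reaction energy of -25.0 kcal/mol at ωB97X-D/def2-TZVP//B3LYP-D3(BJ)/def2-SVP in the gas phase, in electronic energy, between the reactant and the product, each at its lowest located minimum. With B3LYP-D3(BJ)/def2-SVP as the reference, ωB97X-D/def2-TZVP//B3LYP-D3(BJ)/def2-SVP gives a barrier, counted from the reactant at its lowest located minimum, that is 2.5 kcal/mol higher, in electronic energy in the gas phase.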